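`c1cc(C2OCCO2)c[c:2]([N+:1]#[C-:8])c1`

Start with the drawing, before any energy. C2 is a carbon of a benzene ring, and in the reactant it carries N1, which in turn carries the terminal carbon C8. The formal charges sit on exactly that pair: plus on N1, minus on C8. What stands next to C2? Two ring carbons, each bearing only a hydrogen. One of them leads on to the ring carbon that carries the other group of the molecule, a five-membered ring with two oxygen atoms, attached through the carbon between those oxygens.

Here is the step as drawn: `c1cc(C2OCCO2)c[c:2]([N+:1]#[C-:8])c1>>c1cc(C2OCCO2)c[c:2]([C:8]#[N:1])c1`. The step drawn here, read from left to right, is a rearrangement of an isocyanide to a nitrile.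

Which bonds change? C2-C8 forms and C2-N1 breaks. On the right-hand side the formal charges are gone. What you cannot read off the drawing is the energy. How high is the barrier, what separates the two ends, and how far do those numbers differ from level to level?

The saddle point and the minima on both sides were optimised at B3LYP-D3(BJ)/def2-SVP, and every other level you meet here is a single-point energy on those geometries. Barriers are counted from the minimum at the reactant end of the path; unless something else is named they are given in electronic energy, in the gas phase, at B3LYP-D3(BJ)/def2-SVP. On that footing the calculation gives a 42.1 kcal/mol barrier in electronic energy above the minimum at the reactant end of the path at B3LYP-D3(BJ)/def2-SVP in the gas phase. For the step as a whole you get a reaction energy of -19.2 kcal/mol in electronic energy between the minima at the two ends of the path at B3LYP-D3(BJ)/def2-SVP in the gas phase.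

Now keep the basis set and change the functional. What does PBE0-D3(BJ)/def2-SVP give? It gives a 41.3 kcal/mol barrier in electronic energy above the minimum at the reactant end of the path at PBE0-D3(BJ)/def2-SVP//B3LYP-D3(BJ)/def2-SVP in the gas phase. The two ends of the step come out with a reaction energy of -19.8 kcal/mol in electronic energy between the minima at the two ends of the path at PBE0-D3(BJ)/def2-SVP//B3LYP-D3(BJ)/def2-SVP in the gas phase. In electronic energy in the gas phase, the change from B3LYP-D3(BJ)/def2-SVP to PBE0-D3(BJ)/def2-SVP//B3LYP-D3(BJ)/def2-SVP moves the barrier, counted from the minimum at the reactant end of the path, by 0.9 kcal/mol, which counts as about the same.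

Next, go back to the original functional and change the basis set, which brings you to B3LYP-D3(BJ)/6-31G(d). The computed climb is a 39.0 kcal/mol barrier in electronic energy above the minimum at the reactant end of the path at B3LYP-D3(BJ)/6-31G(d)//B3LYP-D3(BJ)/def2-SVP in the gas phase. Beside it stands a reaction energy of -21.4 kcal/mol in electronic energy between the minima at the two ends of the path at B3LYP-D3(BJ)/6-31G(d)//B3LYP-D3(BJ)/def2-SVP in the gas phase. In electronic energy in the gas phase, the change from B3LYP-D3(BJ)/def2-SVP to B3LYP-D3(BJ)/6-31G(d)//B3LYP-D3(BJ)/def2-SVP lowers the barrier, counted from the minimum at the reactant end of the path, by 3.2 kcal/mol.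

And B3LYP/6-31G(d)? There you find a 38.7 kcal/mol barrier in electronic energy above the minimum at the reactant end of the path at B3LYP/6-31G(d)//B3LYP-D3(BJ)/def2-SVP in the gas phase. The step as a whole has a reaction energy of -21.6 kcal/mol in electronic energy between the minima at the two ends of the path at B3LYP/6-31G(d)//B3LYP-D3(BJ)/def2-SVP in the gas phase. In electronic energy in the gas phase, the change from B3LYP-D3(BJ)/def2-SVP to B3LYP/6-31G(d)//B3LYP-D3(BJ)/def2-SVP lowers the barrier, counted from the minimum at the reactant end of the path, by 3.4 kcal/mol.

One level remains, and it differs from the original in functional and in basis set alike. The calculation now gives a 37.4 kcal/mol barrier in electronic energy above the minimum at the reactant end of the path at M06-2X/6-311+G(d,p)//B3LYP-D3(BJ)/def2-SVP in the gas phase. Alongside it you read a reaction energy of -19.7 kcal/mol in electronic energy between the minima at the two ends of the path at M06-2X/6-311+G(d,p)//B3LYP-D3(BJ)/def2-SVP in the gas phase. In electronic energy in the gas phase, the change from B3LYP-D3(BJ)/def2-SVP to M06-2X/6-311+G(d,p)//B3LYP-D3(BJ)/def2-SVP lowers the barrier, counted from the minimum at the reactant end of the path, by 4.7 kcal/mol.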